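What the forecaster could see was the drawing of the reaction, the bonds that form in it, the level and the medium. It could see no number of the calculation: no energy, no length and no orbital. The step as drawn is `Fc1ccc([C:7]#[N+:3][CH2-:4])cc1.C[C:9]#[C:1]c1ccco1>>C[C:9]1=[C:1](c2ccco2)[C:7](c2ccc(F)cc2)=[N:3][CH2:4]1`. As drawn, from left to right, this step is a 1,3-dipolar cycloaddition of a nitrile ylide to an alkyne. Partner A is `[CH2-:4][N+:3]#[C:7]c1ccc(F)cc1`, which bears N3, C4 and C7, and partner B is `C[C:9]#[C:1]c1ccco1`, which bears C1 and C9.

In partner A the three-atom unit runs from the methylene carbon C4 through N3 to C7, and C7 carries the para-fluorophenyl ring. N3 bears the formal positive charge and C4 the formal negative charge. In partner B the triple bond joins C9, which carries a methyl group, to C1, which carries the furan ring. The drawing pairs C7 with C1 and C4 with C9, so C7-C1 and C4-C9 are the two new bonds. The product is a five-membered ring that contains one nitrogen. In that ring N3 is doubly bonded to C7, and C1 is doubly bonded to C9.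

The forecaster judged the ylide to be a nucleophilic dipole, and it judged the alkyne to carry donors on both carbons. It reasoned that the orbital match would be only moderate. The forecaster expected the reactivity of the ylide and a strongly exothermic reaction to keep the barrier down all the same. The forecaster reasoned that C4 would be the nucleophilic end (probably a mistake, as in a nitrile ylide of this kind that end is usually the nitrile carbon, C7) and would bond to C9, because negative character on C1 could spread into the furan ring. It expected C4-C9 to be the shorter forming bond at the transition state, and it expected C7-C1 to be the longer. The forecaster expected the strongly downhill course to give an early transition state that should resemble the separated reactants.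

Now the calculation. The level is ωB97M-V/def2-TZVP//B3LYP-D3(BJ)/def2-SVP in the gas phase and the energies are given in electronic energy, unless something else is named; a barrier is counted from the separated molecules. The saddle point linking the two sides has a single imaginary frequency of 327i cm-1. Two barriers come out of the calculation. One is a 5.4 kcal/mol barrier in electronic energy above the separated molecules at B3LYP-D3(BJ)/def2-SVP in the gas phase. The other is an 8.1 kcal/mol barrier in electronic energy above the separated molecules at ωB97M-V/def2-TZVP//B3LYP-D3(BJ)/def2-SVP in the gas phase. The blind forecast of 11.0 kcal/mol for the barrier in electronic energy above the separated molecules at ωB97M-V/def2-TZVP//B3LYP-D3(BJ)/def2-SVP in the gas phase came out 2.9 kcal/mol too high.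

What goes into that climb can be looked at from the partners. Partner A has the HOMO of partner A at -5.5 eV at B3LYP-D3(BJ)/def2-SVP and the LUMO of partner A at -1.6 eV at B3LYP-D3(BJ)/def2-SVP. Partner B has the HOMO of partner B at -5.9 eV at B3LYP-D3(BJ)/def2-SVP and the LUMO of partner B at -0.6 eV at B3LYP-D3(BJ)/def2-SVP. Of the two possible pairings of these orbitals, the gap from the HOMO of partner B to the LUMO of partner A at B3LYP-D3(BJ)/def2-SVP, 4.3 eV, is smaller than the gap from the HOMO of partner A to the LUMO of partner B at B3LYP-D3(BJ)/def2-SVP, 4.9 eV. The cost of reshaping the two molecules comes next: the electronic distortion energy of partner A at B3LYP-D3(BJ)/def2-SVP in the gas phase, 10.9 kcal/mol, is larger than that of partner B, 8.5 kcal/mol. Against this cost stands an electronic interaction energy of -13.9 kcal/mol between the two distorted partners at the transition state at B3LYP-D3(BJ)/def2-SVP in the gas phase. The step as a whole carries a -94.9 kcal/mol reaction energy in electronic energy between the separate, relaxed molecules of the two sides at ωB97M-V/def2-TZVP//B3LYP-D3(BJ)/def2-SVP in the gas phase.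

The geometry of the saddle point is the next question. The optimised structure has C7-C1 at 2.49 Å at the transition state. The forecast of 2.55 Å for C7-C1 came out 0.06 Å too long, which counts as a hit. The second new bond stands as C4-C9 at 2.44 Å. The forecast of 2.25 Å for C4-C9 came out 0.19 Å too short. For scale, the two bonds end as C7-C1 at 1.49 Å at the product end of the path and C4-C9 at 1.50 Å.

Lengths alone leave open how far the electrons have moved, and for that the text turns to bond orders. Bond orders are Wiberg bond orders in the IAO basis, at B3LYP-D3(BJ)/def2-SVP. The saddle point has C7-C1 with a bond order of 0.18 at the transition state and C4-C9 with a bond order of 0.22. Within the partners the same structure has C1-C9 with a bond order of 2.49 and C4-N3 with a bond order of 1.45. Measured along the whole path, C7-C1 has made 17% of its change in bond order, and C4-C9 has made 21% of its change in bond order. On average the two forming bonds stand at 19% of their change in bond order. Along the path the bonds change in one stage. The blind forecast that the transition state would be early holds: the transition state is early.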